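`[OH:7][CH3:4].C=C(C)[C:3](O)=[O:9]`

Let us draw the ring of reacting atoms at the saddle point: six of them, C4, H4, C3, O9, H7 and O7, and back round to C4. The alcohol `[OH:7][CH3:4]` supplies four of these atoms, the acid `C=C(C)[C:3](O)=[O:9]` supplies C3 and O9 of its carbonyl group.

Going round the ring, we read the changes off the structures. C4-H4 breaks and H4-C3 forms, which puts a hydrogen from the methyl carbon onto the acid carbon. O7-H7 breaks and H7-O9 forms, which puts the hydroxyl hydrogen onto the carbonyl oxygen. C4-O7 rises to a double bond, and C3-O9 drops to a single bond. What we are left with is `[CH2:4]=[O:7]` and `C=C(C)[CH:3](O)[OH:9]`, in which C3 carries two hydroxyl groups, the former H4, and the untouched propenyl group.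

The saddle point and the minima on both sides are optimised at B3LYP-D3(BJ)/def2-SVP, and every other level we look at is a single point on those structures. That leaves us two questions for the board. By how much does the barrier differ when we go to each of the other levels? And how high is it at each?

Before any energy, our convention: what follows is electronic energy at B3LYP-D3(BJ)/def2-SVP in the gas phase wherever nothing else is named, with each barrier counted from the separated molecules.

We take the shifts to begin with, starting at the level closest in name to our own. In the calculation, set against B3LYP-D3(BJ)/def2-SVP, B3LYP/def2-SVP//B3LYP-D3(BJ)/def2-SVP raises the barrier, counted from the separated molecules, by 4.2 kcal/mol, both in electronic energy in the gas phase. Then the level with the other functional and the other basis set: set against B3LYP-D3(BJ)/def2-SVP, ωB97M-V/def2-TZVP//B3LYP-D3(BJ)/def2-SVP raises the barrier, counted from the separated molecules, by 8.1 kcal/mol, both in electronic energy in the gas phase.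

Now the barriers themselves, in the same order of levels. For this six-atom ring, keeping the structures of the saddle point and of the minima on both sides as B3LYP-D3(BJ)/def2-SVP gave them, the barrier in electronic energy above the separated molecules in the gas phase is 34.9 kcal/mol at B3LYP-D3(BJ)/def2-SVP, 39.1 kcal/mol at B3LYP/def2-SVP and 43.0 kcal/mol at ωB97M-V/def2-TZVP.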